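`CC(=O)[CH:8]=[N+:7]=[N-:3].CC[CH:1]=[S:9]`

The bonds to be made are C8-S9 and N3-C1, while C8-N7 and S9-C1 each drop to a single bond, in the reaction `CC(=O)[CH:8]=[N+:7]=[N-:3].CC[CH:1]=[S:9]>>CC[C@@H:1]1[N:3]=[N:7][C@H:8](C(C)=O)[S:9]1`. As drawn, from left to right, this step is a 1,3-dipolar cycloaddition of a diazo compound to a thiocarbonyl group. One molecule on the left, `CC(=O)[CH:8]=[N+:7]=[N-:3]`, is a diazo ketone. Its C8 carries one hydrogen and an acetyl group; the neighbouring N7 bears a formal positive charge, and the terminal N3 bears a formal negative charge. The other molecule, `CC[CH:1]=[S:9]`, is the thioaldehyde propanethial, whose C1 carries one hydrogen and an ethyl group beside the sulfur S9. The single product, `CC[C@@H:1]1[N:3]=[N:7][C@H:8](C(C)=O)[S:9]1`, is a dihydrothiadiazole: a ring of five atoms running C1, N3, N7, C8, S9 and back to C1. Every atom of both reactants stands in this ring or on its substituents, and no atom leaves. The two ring nitrogens carry no hydrogen and no formal charge. C1 and C8 are stereocentres in the product, each with its configuration drawn, and neither is a stereocentre on the left. Each reaction energy is taken between the separate, relaxed molecules of the two sides; the comparison is of electronic energies in the gas phase; the geometries come from B3LYP-D3(BJ)/def2-SVP and stay the same at both levels. This step's reaction energy is -24.8 kcal/mol at B3LYP-D3(BJ)/def2-SVP and -21.1 kcal/mol at B3LYP-D3(BJ)/def2-TZVP; the shift is +3.7 kcal/mol. In this class, with 71 steps counted, the same change of level shifts the reaction energy by +3.5 kcal/mol in the median, by +2.7 kcal/mol to +4.6 kcal/mol in eight of ten; this step, one of those counted, lies inside that span. For a further step in this class, add 3.5 kcal/mol to the value at B3LYP-D3(BJ)/def2-SVP, and the result estimates its reaction energy at B3LYP-D3(BJ)/def2-TZVP, allowing 1.1 kcal/mol, as far as that span reaches from the median; it is the shift's spread that the margin measures: how near either level comes to the true value is another matter. This step by the rule: -24.8 kcal/mol plus 3.5 kcal/mol comes to -21.3 kcal/mol, against -21.1 kcal/mol at B3LYP-D3(BJ)/def2-TZVP, a gap of 0.2 kcal/mol, inside the margin. For steps of this kind the more reliable ωB97M-V/def2-TZVP puts the reaction energy about 9 kcal/mol lower than B3LYP-D3(BJ)/def2-TZVP does, which would make it about -30 kcal/mol for this step.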